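Four bonds are at stake in `FC(F)[CH2:3][OH:5].C[C:6](C)=[N:4]c1cccc(F)c1>>FC(F)[CH:3]=[O:5].C[CH:6](C)[NH:4]c1cccc(F)c1`: H3-C6 and H5-N4 form, while H3-C3 and O5-H5 break. C3-O5 rises to a double bond, and C6-N4 drops to a single bond. H3 leaves carbon C3 for carbon C6, and H5 leaves oxygen O5 for nitrogen N4. The alcohol ends as `O=CC(F)F`, and the imine ends as the amine `CC(C)Nc1cccc(F)c1`.

As drawn, from left to right, this step is an uncatalysed transfer of two hydrogens from an alcohol to an imine.

On which structures do the energies rest? The saddle point and the minima on both sides were optimised at B3LYP-D3(BJ)/def2-SVP in the gas phase. Every other level in this account is a single point on those structures.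

How high is the barrier at the level of the geometry? For what comes next, unless the sentence names something else, read every energy as electronic energy at B3LYP-D3(BJ)/def2-SVP in the gas phase and every barrier as measured from the separated molecules. The step faces a barrier that comes to 16.5 kcal/mol in electronic energy above the separated molecules at B3LYP-D3(BJ)/def2-SVP in the gas phase.

What do the single points give for this same saddle point? The first leaves the step facing a barrier that comes to 24.8 kcal/mol in electronic energy above the separated molecules at B3LYP/def2-SVP//B3LYP-D3(BJ)/def2-SVP in the gas phase. A change of functional brings a barrier that comes to 16.3 kcal/mol in electronic energy above the separated molecules at PBE0-D3(BJ)/def2-SVP//B3LYP-D3(BJ)/def2-SVP in the gas phase. The next two single points change the basis set. One of them shows a barrier that comes to 18.4 kcal/mol in electronic energy above the separated molecules at B3LYP-D3(BJ)/6-31G(d)//B3LYP-D3(BJ)/def2-SVP in the gas phase. The other shows a barrier that comes to 24.1 kcal/mol in electronic energy above the separated molecules at B3LYP-D3(BJ)/def2-TZVP//B3LYP-D3(BJ)/def2-SVP in the gas phase.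

And how do the two sides of the reaction stand to each other? The level of the geometry assigns the step a reaction energy that comes to 0.9 kcal/mol in electronic energy between the separate, relaxed molecules of the two sides at B3LYP-D3(BJ)/def2-SVP in the gas phase. In the same order of single points, the calculation then finds a reaction energy that comes to 1.3 kcal/mol in electronic energy between the separate, relaxed molecules of the two sides at B3LYP/def2-SVP//B3LYP-D3(BJ)/def2-SVP in the gas phase. Next comes a reaction energy that comes to 1.1 kcal/mol in electronic energy between the separate, relaxed molecules of the two sides at PBE0-D3(BJ)/def2-SVP//B3LYP-D3(BJ)/def2-SVP in the gas phase. The two single points with another basis set show a reaction energy that comes to 1.9 kcal/mol in electronic energy between the separate, relaxed molecules of the two sides at B3LYP-D3(BJ)/6-31G(d)//B3LYP-D3(BJ)/def2-SVP in the gas phase, and then a reaction energy that comes to 3.2 kcal/mol in electronic energy between the separate, relaxed molecules of the two sides at B3LYP-D3(BJ)/def2-TZVP//B3LYP-D3(BJ)/def2-SVP in the gas phase.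

How far does each barrier stand from the one at the level of the geometry? The dispersion term comes in here as a piece of the energy in its own right: at B3LYP-D3(BJ)/def2-SVP, in electronic energy, the D3(BJ) dispersion term lowers the barrier, counted from the separated molecules, by 8.3 kcal/mol. With the change of functional, from B3LYP-D3(BJ)/def2-SVP to PBE0-D3(BJ)/def2-SVP//B3LYP-D3(BJ)/def2-SVP the barrier, counted from the separated molecules, moves by 0.2 kcal/mol: the two values count as about the same; both barriers are in electronic energy in the gas phase. With the change of basis set, from B3LYP-D3(BJ)/def2-SVP to B3LYP-D3(BJ)/6-31G(d)//B3LYP-D3(BJ)/def2-SVP the barrier, counted from the separated molecules, rises by 1.9 kcal/mol; both barriers are in electronic energy in the gas phase. For the remaining single point, from B3LYP-D3(BJ)/def2-SVP to B3LYP-D3(BJ)/def2-TZVP//B3LYP-D3(BJ)/def2-SVP the barrier, counted from the separated molecules, rises by 7.6 kcal/mol; both barriers are in electronic energy in the gas phase.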